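How do I read this step from its structures, and how far does its barrier depend on the kind of calculation behind it?

Let us begin with the drawing and with the groups at its reacting atoms: `COC(=O)[N-:1][N+:6](C)=[CH2:9].NC(=O)[CH:3]=[CH2:5]>>COC(=O)[N:1]1[N:6](C)[CH2:9][CH2:5][C@H:3]1C(N)=O`. The step drawn here, read from left to right, is a 1,3-dipolar cycloaddition of an azomethine imine to an alkene.

Take the first molecule, `[CH2:9]=[N+:6](C)[N-:1]C(=O)OC`, along its chain. N1 carries a negative formal charge and bears a methyl ester group through the carbonyl carbon of that group. Its neighbour N6 carries a positive formal charge, bears a methyl group and is doubly bonded to C9, a methylene end. The two formal charges cancel, so the molecule as a whole is neutral. The second molecule, `[CH2:5]=[CH:3]C(N)=O`, has a carbon-carbon double bond between C3 and C5. C3 bears a primary amide group and one hydrogen, and C5 is a methylene end.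

Now join the two molecules. The ends of the chain, N1 and C9, are the atoms that meet the alkene, and N6 stands between them. C9-C5 is a new bond, joining the two methylene ends. N1-C3 is a new bond, joining the negatively charged nitrogen to the carbon with the amide group. So two bonds form in this step. C9-N6 drops to a single bond, and C5-C3 drops to a single bond.

The product holds a new five-membered ring of two nitrogens and three carbons. N1 now bears the ester group, N6 and C3. N6 bears its methyl group, N1 and C9, and neither nitrogen has a formal charge. C3 bears the amide group, a hydrogen, N1 and C5, and is a stereocentre with the configuration as drawn. C5 and C9 are ring methylene groups.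

Gas phase, electronic energies, barriers from the complex of the two partners; the geometries come from B3LYP-D3(BJ)/def2-SVP. The barriers here count from the complex to which the two molecules first bind: at B3LYP-D3(BJ)/def2-SVP it lies 10.9 kcal/mol below them, and from them the barrier would read -6.6 kcal/mol, a negative number. One caution: in a basis of this size each partner borrows the other's basis functions once the two are close, which lowers the complex and the transition state by a few kcal/mol against the separated molecules (basis-set superposition). This step's barrier is 4.3 kcal/mol at B3LYP-D3(BJ)/def2-SVP and 5.9 kcal/mol at B3LYP-D3(BJ)/def2-TZVP: it moves by +1.6 kcal/mol. Among the 133 steps of its class computed alike the median move is +2.3 kcal/mol; between +1.6 kcal/mol and +2.9 kcal/mol lie eight of ten: this step lies at the lower edge of that span. In eight of ten or more of these steps the class's median, added to the barrier at B3LYP-D3(BJ)/def2-SVP, gave the barrier at B3LYP-D3(BJ)/def2-TZVP to within 0.7 kcal/mol: on a next step of the class computed alike allow for that much. For this step the sum is 6.6 kcal/mol and the barrier at B3LYP-D3(BJ)/def2-TZVP 5.9 kcal/mol: 0.7 kcal/mol apart, within the allowance; without the median added the miss is 1.6 kcal/mol; this step is one of the 133 steps counted.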